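Bonds to make and break, by label, on this drawing: `C[C:3](=O)[NH:7][CH2:5]CO>>[H]/[N:7]=[CH:5]\CO.C[CH:3]=O`. The steps of its class are taken from two public data sets and computed anew: those in which the same pattern of bonds between the same elements forms, breaks and changes in order.

One bond forms, C3-H5. Two bonds break, C5-H5 and N7-C3. C5-N7 rises to a double bond.

Now the reactant, `C[C:3](=O)[NH:7][CH2:5]CO`: a secondary amide with a hydroxyethyl chain on nitrogen. C3 is the carbonyl carbon, and it carries a methyl group, a double-bonded oxygen and N7. N7 is the amide nitrogen, and it carries C3, C5 and one hydrogen. C5 is a methylene carbon with N7, a hydroxymethyl group and two hydrogens as its neighbours. H5 is one of those two hydrogens.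

Note to self: H5 starts on C5, one carbon bonded to N7, and ends on C3, the other carbon bonded to N7. So the hydrogen passes between the two carbons that flank the nitrogen. C3 and C5 have no bond to each other in the reactant, and none forms. The carbonyl oxygen, the methyl group and the hydroxymethyl group hold no bond that changes. At the saddle point C3, H5, C5 and N7 form a ring of four atoms.

One molecule goes in and two come out, and N7-C3, the amide bond, is the link between them. On one side stands `[H]/[N:7]=[CH:5]\CO`, an imine with its new double bond at C5-N7; C5 now bears one hydrogen and the hydroxymethyl group, and N7 bears one hydrogen. On the other side stands `C[CH:3]=O`, acetaldehyde, with the former H5 on C3 in the place of N7. All three species are neutral as drawn, and none holds a ring.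

Both barriers are electronic energies in the gas phase, counted from the minimum at the reactant end of the path, on geometries from B3LYP-D3(BJ)/def2-SVP. From B3LYP/def2-SVP to B3LYP-D3(BJ)/def2-SVP this step's barrier goes from 89.6 kcal/mol to 89.1 kcal/mol: by -0.5 kcal/mol. For that change the class's median is -0.3 kcal/mol over 86 steps computed alike; eight of ten lie between -0.7 kcal/mol and +0.2 kcal/mol; this step lies inside that span. A small median move, -0.3 kcal/mol: what counts on a next step of this class computed alike is the allowance, 0.5 kcal/mol around the barrier at B3LYP/def2-SVP with the median added: it held in eight of ten or more of these steps. For this step the sum is 89.3 kcal/mol and the barrier at B3LYP-D3(BJ)/def2-SVP 89.1 kcal/mol: 0.2 kcal/mol apart, within the allowance; with nothing added the two barriers lie 0.5 kcal/mol apart; this step is one of the 86 steps counted.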